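In `C=C(c1ccc(Br)cc1)/[CH:1]=[CH:9]\[CH:7]=[CH:5]/[CH3:6]>>C=C(c1ccc(Br)cc1)[CH2:1]/[CH:9]=[CH:7]\[CH:5]=[CH2:6]`, the bond H6-C1 has to form and the bond H6-C6 has to break. The hydrogen H6 starts on the methyl carbon C6 and ends on C1, the chain carbon joined to the alkene carbon that bears the bromophenyl ring. C9, C7 and C5 link these two carbons. The reactant draws a double bond between C9 and C1 and another between C7 and C5; the product draws them between C7 and C9 and between C5 and C6. C6-C5 rises to a double bond, C7-C9 rises to a double bond, C5-C7 drops to a single bond and C9-C1 drops to a single bond. The bromophenyl ring stays as drawn on both sides.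

As drawn, from left to right, this step is a [1,5]-sigmatropic hydrogen shift.

The saddle point and the minima on both sides were optimised at B3LYP-D3(BJ)/def2-SVP. Every other level named below is a single point on those structures. How high is the barrier at the level where the structures were found?

The level is B3LYP-D3(BJ)/def2-SVP in the gas phase and the energies are given in electronic energy, unless something else is named; a barrier is counted from the reactant at its lowest located minimum. For this step, the calculation arrives at a barrier of 37.9 kcal/mol in electronic energy above the reactant at its lowest located minimum at B3LYP-D3(BJ)/def2-SVP in the gas phase.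

What do the other levels give for the same saddle point? Taking one functional after another, and one basis set after another, the series opens with a barrier of 39.3 kcal/mol in electronic energy above the reactant at its lowest located minimum at B3LYP-D3(BJ)/6-31G(d)//B3LYP-D3(BJ)/def2-SVP in the gas phase. Next stands a barrier of 39.3 kcal/mol in electronic energy above the reactant at its lowest located minimum at B3LYP-D3(BJ)/def2-TZVP//B3LYP-D3(BJ)/def2-SVP in the gas phase. The second functional brings a barrier of 39.6 kcal/mol in electronic energy above the reactant at its lowest located minimum at M06-2X/6-31G(d)//B3LYP-D3(BJ)/def2-SVP in the gas phase. Its partner in the series brings a barrier of 39.9 kcal/mol in electronic energy above the reactant at its lowest located minimum at M06-2X/def2-TZVP//B3LYP-D3(BJ)/def2-SVP in the gas phase. The third functional closes the series with a barrier of 38.9 kcal/mol in electronic energy above the reactant at its lowest located minimum at ωB97X-D/def2-SVP//B3LYP-D3(BJ)/def2-SVP in the gas phase.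

Now the two ends of the step, with the saddle point left aside. What separates `C=C(/C=C\C=C/C)c1ccc(Br)cc1` from `C=C/C=C\CC(=C)c1ccc(Br)cc1` at each level? The starting entry is a 4.6 kcal/mol reaction energy in electronic energy between the separate, relaxed molecules of the two sides at B3LYP-D3(BJ)/def2-SVP in the gas phase. Then comes a 5.1 kcal/mol reaction energy in electronic energy between the separate, relaxed molecules of the two sides at B3LYP-D3(BJ)/6-31G(d)//B3LYP-D3(BJ)/def2-SVP in the gas phase. The series continues with a 4.2 kcal/mol reaction energy in electronic energy between the separate, relaxed molecules of the two sides at B3LYP-D3(BJ)/def2-TZVP//B3LYP-D3(BJ)/def2-SVP in the gas phase. With the second functional there is a 3.7 kcal/mol reaction energy in electronic energy between the separate, relaxed molecules of the two sides at M06-2X/6-31G(d)//B3LYP-D3(BJ)/def2-SVP in the gas phase. Its partner gives a 2.9 kcal/mol reaction energy in electronic energy between the separate, relaxed molecules of the two sides at M06-2X/def2-TZVP//B3LYP-D3(BJ)/def2-SVP in the gas phase. The third functional gives a 3.6 kcal/mol reaction energy in electronic energy between the separate, relaxed molecules of the two sides at ωB97X-D/def2-SVP//B3LYP-D3(BJ)/def2-SVP in the gas phase.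

For four of these levels, how far does the barrier stand from the one at the level of the optimisation? The order stays as before. For the opening single point, in electronic energy in the gas phase, the change from B3LYP-D3(BJ)/def2-SVP to B3LYP-D3(BJ)/6-31G(d)//B3LYP-D3(BJ)/def2-SVP raises the barrier, counted from the reactant at its lowest located minimum, by 1.5 kcal/mol. For the next one, in electronic energy in the gas phase, the change from B3LYP-D3(BJ)/def2-SVP to B3LYP-D3(BJ)/def2-TZVP//B3LYP-D3(BJ)/def2-SVP raises the barrier, counted from the reactant at its lowest located minimum, by 1.4 kcal/mol. Turning to the second functional, in electronic energy in the gas phase, the change from B3LYP-D3(BJ)/def2-SVP to M06-2X/6-31G(d)//B3LYP-D3(BJ)/def2-SVP raises the barrier, counted from the reactant at its lowest located minimum, by 1.7 kcal/mol. For its partner in the series, in electronic energy in the gas phase, the change from B3LYP-D3(BJ)/def2-SVP to M06-2X/def2-TZVP//B3LYP-D3(BJ)/def2-SVP raises the barrier, counted from the reactant at its lowest located minimum, by 2.1 kcal/mol.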